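`CC(C)/[CH:8]=[S+:3]/[O-:9].C/[CH:5]=[CH:4]/OC(F)(F)F>>CC(C)[C@@H:8]1[S:3][O:9][C@@H:4](OC(F)(F)F)[C@@H:5]1C`

`CC(C)/[CH:8]=[S+:3]/[O-:9].C/[CH:5]=[CH:4]/C(F)(F)F>>CC(C)[C@H:8]1[S:3][O:9][C@H:4](C(F)(F)F)[C@H:5]1C`

Taken from left to right as drawn, the one reaction is a 1,3-dipolar cycloaddition of a sulfine (a thiocarbonyl oxide) to an alkene and so is the other.

Both reactions start from one and the same sulfine: an isopropyl group on C8, C8 double-bonded to S3, and S3 bonded to O9, with a formal plus charge on S3 and a formal minus charge on O9. Its partner on the left-hand side of each reaction is an alkene, C5 double-bonded to C4, with a methyl group on C5. In the trifluoromethoxy member, C4 of that alkene carries a trifluoromethoxy group, attached through its oxygen; in the trifluoromethyl member, C4 carries a trifluoromethyl group, attached through its carbon. The right-hand side of each reaction is one molecule, a ring of five atoms running C8, S3, O9, C4, C5. It has two bonds that the left-hand side lacks: C8-C5 forms and O9-C4 forms. C8-S3 drops to a single bond, C5-C4 drops to a single bond, and the formal charges on S3 and O9 are gone. The one group changed from member to member sits directly on C4 on both sides, an atom whose bonds change; on the right-hand side, that ring carbon is bonded to O9 and C5.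

Two reaction energies within 1.0 kcal/mol of each other are too close to call; otherwise the more negative one is named as the lower; the four reaction energies are electronic energies, computed for the gas phase; structures are not part of the comparison: reactants and products are those optimised at B3LYP-D3(BJ)/def2-SVP for both levels; right-hand side less left-hand side, taken between the separate, relaxed molecules of the two sides: that is either member's reaction energy.

At B3LYP-D3(BJ)/def2-SVP the trifluoromethoxy member shows a reaction energy of -50.4 kcal/mol, the trifluoromethyl member one of -42.7 kcal/mol; the trifluoromethoxy member's reaction energy is the lower of the two, by 7.7 kcal/mol.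

The reaction energies at B3LYP-D3(BJ)/def2-TZVP are -31.3 kcal/mol (the trifluoromethoxy member) and -22.8 kcal/mol (the trifluoromethyl member): the trifluoromethoxy member is lower in reaction energy by 8.5 kcal/mol.

The difference, the trifluoromethyl member's reaction energy less the trifluoromethoxy member's, is itself a reaction energy: that of a formal exchange, the trifluoromethyl member's reaction run forwards and the trifluoromethoxy member's run backwards.

On going from B3LYP-D3(BJ)/def2-SVP to B3LYP-D3(BJ)/def2-TZVP the reaction energy of the trifluoromethoxy member shifts by +19.1 kcal/mol, the one of the trifluoromethyl member by +19.9 kcal/mol; the difference reads +7.7 kcal/mol at B3LYP-D3(BJ)/def2-SVP and +8.5 kcal/mol at B3LYP-D3(BJ)/def2-TZVP and so changes by 0.8 kcal/mol.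

For 480 pairs from 376 reactions of the class, the median shift of a reaction energy is 18.3 kcal/mol in size, the median change of a difference 0.6 kcal/mol; eight in ten differences change by 1.5 kcal/mol or less; of 374 pairs with a lower member at B3LYP-D3(BJ)/def2-SVP, that member is still the lower at B3LYP-D3(BJ)/def2-TZVP in 329, the other one in 2, and the call is too close in 43; that count includes this pair.

On a further pair from this class, the difference at B3LYP-D3(BJ)/def2-SVP is kept as the estimate at B3LYP-D3(BJ)/def2-TZVP, with 1.5 kcal/mol either way covering eight cases out of ten; the ranking is kept in 329 of 374 ranked pairs; one reaction energy alone shifts by 18.3 kcal/mol in the median, at least double the 0.6 kcal/mol of a difference; the accuracy of either level is not what these counts test.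

The rule, applied to this pair, misses by 0.8 kcal/mol, within the 1.5 kcal/mol allowed; at B3LYP-D3(BJ)/def2-SVP as at B3LYP-D3(BJ)/def2-TZVP, the lower reaction energy belongs to the trifluoromethoxy member.

How often such an estimate holds was counted on some computed cases of the class; for further cases it may hold less often.

The reaction energies are better taken from ωB97M-V/def2-TZVP, which on the same geometries gives -41.9 kcal/mol for the trifluoromethoxy member and -33.4 kcal/mol for the trifluoromethyl member.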